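The bonds to make and break sit in `NC[C:3](=O)[C:9](=[O:4])[NH:1]O>>[O+:4]#[C-:9].NC[C:3](=O)[NH:1]O`: N1-C3 forms, C3-C9 breaks and N1-C9 breaks, with C9-O4 to watch as well. A class here gathers steps in which the same bonds change; in this step a carbon-nitrogen bond forms, a carbon-carbon bond breaks, a carbon-nitrogen bond breaks and a carbon-oxygen double bond becomes a triple bond; its fellow members are steps that start from one molecule, from a public data set, recomputed here. For the class it counts which bonds change and which of them share an atom, nothing else in the molecule; no member has more than 10 non-hydrogen atoms.

Notes on the drawing, for later. The reactant `NC[C:3](=O)[C:9](=[O:4])[NH:1]O` is one open chain of eight non-hydrogen atoms. An amino group sits at one end, on a methylene carbon, and that methylene carbon is bonded to C3. C3 is a ketone carbon: besides the methylene carbon it bears its own oxygen and C9. C9 is a second carbonyl carbon, directly bonded to C3, and it carries O4 and N1. N1 bears one hydrogen and a hydroxy group, and in the reactant it has no bond to C3.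

In this one step C9 keeps O4 as its only partner, and the pair is carbon monoxide, `[C-:9]#[O+:4]`, drawn with a triple bond between C9 and O4, a formal negative charge on C9 and a formal positive charge on O4. The other product, `NC[C:3](=O)[NH:1]O`, is new in its N1-C3 bond: C3 now bears N1 where it bore C9. One molecule gives two. At the saddle point N1, C3 and C9 form a three-membered ring, and O4 lies outside it.

The two barriers told here count from the minimum at the reactant end of the path; in this class one molecule passes through the saddle point; all at B3LYP-D3(BJ)/def2-SVP, geometries and harmonic frequencies too, as an ideal gas at 298.15 K and 1 atm. A Gibbs free energy of activation adds to the electronic barrier the changes in zero-point energy, thermal enthalpy and, times minus the temperature, entropy. For this step the calculation gives 59.2 kcal/mol in electronic energy and 57.7 kcal/mol in free energy: its correction is -1.5 kcal/mol. Over 61 counted steps of the class: a median correction of -2.4 kcal/mol, -3.4 kcal/mol to -1.4 kcal/mol for four in five; this step's correction lies inside that range. Taking 2.4 kcal/mol off the electronic barrier of each of these steps gave the one in free energy to within 1.0 kcal/mol in at least four cases in five: the margin to keep. Here: 59.2 kcal/mol less 2.4 kcal/mol leaves 56.8 kcal/mol, against 57.7 kcal/mol computed: 0.9 kcal/mol apart, inside the margin.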